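Take `C1C[N+:1]([O-:7])=[CH:3]C1.C/[CH:5]=[N:8]/C>>C[C@H:5]1[C@@H:3]2CCC[N:1]2[O:7][N:8]1C`: the bonds to make are C3-C5 and O7-N8. Nothing has to break outright, but C3-N1 and C5-N8, both drawn double, each drop to a single bond. The five atoms C3, C5, N8, O7 and N1 then close a new ring. As drawn, from left to right, this step is a 1,3-dipolar cycloaddition of a nitrone to an imine. This way round is computed here as a rival to the other one; whether partners of these two kinds take it in an experiment is not said here. Partner A is `[O-:7][N+:1]1=[CH:3]CCC1`, which bears N1, C3 and O7, and partner B is `C/[CH:5]=[N:8]/C`, which bears C5 and N8. Partner B carries a methyl group on C5 and another on N8, while C3 of partner A is a ring carbon with one hydrogen, bonded to N1.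

What has to be known? Do the two new bonds grow in step, or does one run ahead? Which partner hands over electrons, and what does bending each partner into shape cost? How high is the climb, and where does the step end?

Start with the saddle point, which has a single imaginary frequency of 408i cm-1 and lengths of 1.85 Å for C3-C5 and 2.15 Å for O7-N8 at the transition state. The product has C3-C5 at 1.57 Å at the product end of the path and O7-N8 at 1.45 Å. To judge progress, a second measure is needed. The charges are IAO charges and the bond orders are of Wiberg's kind, in the IAO basis, at B3LYP-D3(BJ)/def2-SVP. The bond order of C3-C5 at the transition state, 0.59, is larger than that of O7-N8, 0.36. Measured against the whole change, C3-C5 stands at 63% of its change in bond order at the transition state, and O7-N8 stands at 38% of its change in bond order. As for the sequence along the path, along the path C3-C5 changes before O7-N8. This is a central transition state, and the path has a single stage.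

Which partner gives electrons? Partner A has given up 0.10 e of charge at the transition state, and partner B has taken up 0.10 e of charge at the transition state. On the orbital side, the gap from the HOMO of partner A to the LUMO of partner B at B3LYP-D3(BJ)/def2-SVP, 5.9 eV, is smaller than the gap from the HOMO of partner B to the LUMO of partner A at B3LYP-D3(BJ)/def2-SVP, 6.3 eV.

What does the bending cost? Energies enter here, and their convention needs stating. Barriers are counted from the complex of the two partners; unless something else is named they are given in free energy (harmonic, 1 M), in the gas phase, at ωB97M-V/def2-TZVP//B3LYP-D3(BJ)/def2-SVP. The electronic distortion energy of partner A at B3LYP-D3(BJ)/def2-SVP in the gas phase, 20.8 kcal/mol, and that of partner B, 20.8 kcal/mol, are about the same. The 20.8 kcal/mol of electronic energy to distort partner A, the 20.8 kcal/mol of electronic energy to distort partner B and the electronic interaction energy of -19.7 kcal/mol between them add up to the barrier of 21.9 kcal/mol in electronic energy above the separated molecules at B3LYP-D3(BJ)/def2-SVP in the gas phase.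

How high is the climb from the complex? The calculation gives a 39.2 kcal/mol barrier in free energy (harmonic, 1 M) above the complex of the two partners at ωB97M-V/def2-TZVP//B3LYP-D3(BJ)/def2-SVP in the gas phase. And where does the step end? It comes out with a reaction energy in free energy (harmonic, 1 M) between the minima at the two ends of the path at ωB97M-V/def2-TZVP//B3LYP-D3(BJ)/def2-SVP in the gas phase that comes to 17.5 kcal/mol.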